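`C/[N:2]=[N+:1](\C)[N-:8]C(=O)C(F)(F)F.C1CC1[CH:3]=[CH2:7]`

Five atoms make up the ring in which the bonds change: N2, N1 and N8 of the nitrogen chain, and C3 and C7 of the alkene. The reaction as drawn is `C/[N:2]=[N+:1](\C)[N-:8]C(=O)C(F)(F)F.C1CC1[CH:3]=[CH2:7]>>C[N:2]1[N:1](C)[N:8](C(=O)C(F)(F)F)[CH2:7][C@@H:3]1C1CC1`. As drawn, from left to right, this step is a 1,3-dipolar cycloaddition of an azimine to an alkene.

The left partner is a chain of three nitrogens. N2 carries a methyl group and is doubly bonded to N1, which carries the second methyl group and the formal plus charge. N8 carries the formal minus charge and the trifluoroacetyl group. In the other partner, C3 holds the cyclopropyl group and C7 is the methylene end of the double bond. Reading across to the product, two bonds form: N2-C3 closes one side of the ring and N8-C7 closes the other. N2-N1 drops to a single bond, and C3-C7 drops to a single bond. The drawn product has no formal charges, its two methyl groups still sit on N2 and N1, the trifluoroacetyl group still sits on N8, and the cyclopropyl group is still on C3 with its three-membered ring whole. The transition state on this path is the exo one.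

For anyone planning to make this ring, the open points concern the energy and the timing of those two new bonds. What follows is electronic energy at B3LYP-D3(BJ)/def2-SVP in the gas phase wherever nothing else is named, with each barrier counted from the complex of the two partners. The charges are IAO charges and the bond orders are of Wiberg's kind, in the IAO basis.

Where does the transition state lie? The transition state comes at 52% of the stretch of the path in which the bonds change. Take the atom pairs N2 with C3 and N8 with C7: at 51% of the stretch of the path in which the bonds change the electronic energy at B3LYP-D3(BJ)/def2-SVP in the gas phase is 10.9 kcal/mol above the complex of the two partners, with N2-C3 at 2.15 Å (bond order 0.36), N8-C7 at 2.15 Å (0.33).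

How high is the barrier on this path? The calculation gives a barrier of 10.9 kcal/mol in electronic energy above the complex of the two partners at B3LYP-D3(BJ)/def2-SVP in the gas phase. Next to it stands a barrier of 15.8 kcal/mol in electronic energy above the complex of the two partners at ωB97M-V/def2-TZVP//B3LYP-D3(BJ)/def2-SVP in the gas phase.

How far have the bond changes come at the transition state? Judged by how far the bond changes have come at the transition state, 37% on average (under 40% early, over 60% late), the transition state is early; the per cent of the stretch says where it lies on the way, which is another measure. Which of the two new bonds, N2-C3 or N8-C7, has come further at that point? At the transition state, N2-C3 and N8-C7 are about equally far along. Do these two bonds change together or one after the other? Along the path N2-C3 and N8-C7 change together. And where does each one reach the middle of its change? N2-C3 reaches half of its change at 60% of the stretch of the path in which the bonds change, and N8-C7 reaches half of its change at 62% of that stretch. The path has a single stage.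

Now return to the same two pairs of atoms, N2 with C3 and N8 with C7: at 96% of the stretch of the path in which the bonds change the electronic energy at B3LYP-D3(BJ)/def2-SVP in the gas phase is 17.9 kcal/mol below the complex of the two partners, with N2-C3 at 1.61 Å (bond order 0.90), N8-C7 at 1.58 Å (0.89). Note that the point at 96% of that stretch is not the path's end: its energy stands 16.4 kcal/mol above the minimum at the product end of the path. The step as a whole shows a -34.3 kcal/mol reaction energy in electronic energy between the minima at the two ends of the path at B3LYP-D3(BJ)/def2-SVP in the gas phase.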